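Take the drawing first, and read it with me: `O=C1CC[N+:4](=[CH2:1])[N-:9]1.FC(F)(F)OC[C:8]#[CH:3]>>O=C1CC[N:4]2[CH2:1][C:8](COC(F)(F)F)=[CH:3][N:9]12`. On the left you have `O=C1CC[N+:4](=[CH2:1])[N-:9]1`, a five-membered ring. Inside that ring, N9 carries the formal negative charge and sits next to the carbonyl carbon, while N4 carries the formal positive charge. From the carbonyl carbon, two methylene groups lead round to N4. C1 is a methylene end outside the ring, double-bonded to N4. Now look at the partner, `FC(F)(F)OC[C:8]#[CH:3]`. Its triple bond, C8-C3, stands at the end of the chain: C3 holds a hydrogen, and C8 holds a methylene group that leads through an oxygen atom to the trifluoromethyl group.

Which bonds must form? You can read that off the right-hand side, `O=C1CC[N:4]2[CH2:1][C:8](COC(F)(F)F)=[CH:3][N:9]12`: C1-C8 forms and N9-C3 forms. Which atom of the triple bond goes to which end? The labels tell you: C3, the carbon with the hydrogen, goes to N9, and C8, the carbon with the side chain, goes to C1. C1-N4 drops to a single bond, and C8-C3 is drawn triple on the left and double on the right. Count the atoms in the product and you find two five-membered rings that share both nitrogen atoms.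

As drawn, from left to right, this step is a 1,3-dipolar cycloaddition of an azomethine imine to an alkyne.

You need two conventions for everything that comes next. First, the level is B3LYP-D3(BJ)/def2-SVP in the gas phase, the energies are given in electronic energy and a barrier is counted from the complex of the two partners, unless something else is named. Second, by bond order is meant the Wiberg bond order in the IAO basis.

Now walk along the path with me, starting from the reactant end. The path has a single stage. Where does the transition state lie? The transition state comes at 38% of the stretch of the path in which the bonds change. Turn to C1-C8 and N9-C3 at that place: once 38% of the stretch of the path in which the bonds change lies behind, the electronic energy at B3LYP-D3(BJ)/def2-SVP in the gas phase has come to 12.5 kcal/mol above the complex of the two partners; C1-C8 measures 2.28 Å (bond order 0.29), N9-C3 measures 2.16 Å (0.31). Is this transition state early or late? Early or late is judged here by the bond orders: on average the two forming bonds have come 28% of their way at the transition state (early under 40%, late over 60%), which makes it early; the place on the way, in per cent of the stretch, is a second measure. And how high is the barrier? The calculation finds a barrier of 12.5 kcal/mol at B3LYP-D3(BJ)/def2-SVP in the gas phase, in electronic energy, above the complex of the two partners. Beside it stands a barrier of 14.7 kcal/mol at ωB97M-V/def2-TZVP//B3LYP-D3(BJ)/def2-SVP in the gas phase, in electronic energy, above the complex of the two partners.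

Stay with C1-C8 and N9-C3 and walk on: once 99% of the stretch of the path in which the bonds change lies behind, the electronic energy at B3LYP-D3(BJ)/def2-SVP in the gas phase has come to 39.7 kcal/mol below the complex of the two partners; C1-C8 measures 1.54 Å (bond order 0.98), N9-C3 measures 1.47 Å (1.03). The path goes on beyond the point at 99% of that stretch: the energy there is still 14.2 kcal/mol above the minimum at the product end of the path. The step comes out with a reaction energy of -53.9 kcal/mol at B3LYP-D3(BJ)/def2-SVP in the gas phase, in electronic energy, between the minima at the two ends of the path.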